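`Fc1ccc([C:3]#[N+:5][CH2-:7])cc1.c1ccc([C:1]#[CH:9])nc1`

A para-fluorophenyl group sits on C3 of `Fc1ccc([C:3]#[N+:5][CH2-:7])cc1`, and a pyridine ring sits on C1 of `c1ccc([C:1]#[CH:9])nc1`, bonded through the ring carbon next to its nitrogen. The step as drawn is `Fc1ccc([C:3]#[N+:5][CH2-:7])cc1.c1ccc([C:1]#[CH:9])nc1>>Fc1ccc([C:3]2=[N:5][CH2:7][C:1](c3ccccn3)=[CH:9]2)cc1`. As drawn, from left to right, this step is a 1,3-dipolar cycloaddition of a nitrile ylide to an alkyne. In the ylide the reacting atoms are bonded in the sequence C3, N5, C7. C3 holds no hydrogen, and N5 carries the formal positive charge. C7 is a methylene end with two hydrogens and the formal negative charge. In the alkyne, C1 is the internal carbon, with no hydrogen, and C9 is the terminal carbon, with one hydrogen. C3-C9 forms between the aryl end of the ylide and the terminal alkyne carbon. C7-C1 forms between the methylene end and the alkyne carbon that bears the pyridine ring. The C9-C1 triple bond drops to a double bond. The carbon-nitrogen triple bond of the ylide becomes a carbon-nitrogen double bond. The product `Fc1ccc([C:3]2=[N:5][CH2:7][C:1](c3ccccn3)=[CH:9]2)cc1` is a neutral molecule with no formal charges. Its five-membered ring holds N5 and four carbons, C3, C9, C1 and C7, and C7 is the one ring atom with no double bond. Every structure stays as optimised in the gas phase; a solvent model changes the energy alone; barriers are told in electronic energy, at B3LYP-D3(BJ)/def2-SVP; every barrier is taken from the separated molecules. This step's barrier stands at 2.1 kcal/mol in the gas phase and at 3.2 kcal/mol in a conductor-like polarizable continuum model of toluene, and the shift is +1.1 kcal/mol. Looking at all 305 counted steps of this class, the shifts centre on a median of +1.0 kcal/mol, with eight of ten inside +0.6 kcal/mol to +1.4 kcal/mol; this step is one of the counted; it lies within that span. When a further step of the class is taken up, to get the barrier in the conductor-like model of toluene, add 1.0 kcal/mol to the one in the gas phase, the margin being 0.4 kcal/mol, the farthest that the span runs from its median; the margin is on the shift alone, not on how true the continuum model is. This step's barrier by the rule is 2.1 kcal/mol plus 1.0 kcal/mol, which is 3.1 kcal/mol, while the conductor-like model of toluene gives 3.2 kcal/mol, so that 0.1 kcal/mol lies between the two, inside the margin; without the 1.0 kcal/mol of the rule the gap is 1.1 kcal/mol.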